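Let us begin with what the forecaster could see and what it could not. It had the structures, the bonds that change, the level, the medium and the question. It had no number from the calculation. We put the same things on the board, starting with the reaction as drawn: `CCC(=O)[N-:2][N+:1](C)=[CH2:9].OC[C:7]#[CH:5]>>CCC(=O)[N:2]1[N:1](C)[CH2:9][C:7](CO)=[CH:5]1`. The step drawn here, read from left to right, is a 1,3-dipolar cycloaddition of an azomethine imine to an alkyne. Partner A is `[CH2:9]=[N+:1](C)[N-:2]C(=O)CC`, which bears N1, N2 and C9, and partner B is `[CH:5]#[C:7]CO`, which bears C5 and C7.

Let us read the drawing from left to right. In partner A, N1 carries a methyl group, a formal positive charge and a double bond to the methylene carbon C9. N2 carries the formal negative charge and a propanoyl group. In partner B, C5 is the terminal alkyne carbon and C7 carries the hydroxymethyl group. Two bonds form, C9-C7 and N2-C5. C9-N1 drops to a single bond, and C7-C5 drops to a double bond. The product is a five-membered ring with its two nitrogens side by side.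

Now the forecaster's reasoning. It reasoned that the acyl group on N2 would delocalize the negative charge and leave the dipole somewhat less reactive. It expected the alkyne to be an unactivated partner, with a hydroxymethyl group that would polarize it only weakly. The forecaster concluded that the barrier from the complex should be neither very low nor prohibitive, and it guessed a figure in the normal range for simple alkynes. It reasoned that C9 would carry the largest coefficient of the dipole's empty orbital. It judged C7 to be the better partner for carbon-carbon bond formation, and it expected C9-C7 to be the shorter of the two new contacts. It expected N2-C5 to be the longer contact, between a delocalized amide nitrogen and the terminal alkyne carbon. Both contacts would still be far from their final values, so the forecaster concluded that the transition state would be central along the path.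

Time to open the calculation. The setting, unless another is named: electronic energy with zero-point energy, ωB97M-V/def2-TZVP//B3LYP-D3(BJ)/def2-SVP, the gas phase, with a barrier measured from the complex of the two partners. The saddle point carries a single imaginary frequency of 306i cm-1. Does the path pause anywhere on the way up? The path has a single stage. How high is the climb? We can start with a barrier of 7.7 kcal/mol at B3LYP-D3(BJ)/def2-SVP in the gas phase, in electronic energy, above the separated molecules. The number we are after is a barrier of 14.6 kcal/mol at ωB97M-V/def2-TZVP//B3LYP-D3(BJ)/def2-SVP in the gas phase, in electronic energy with zero-point energy, above the complex of the two partners. The blind forecast of 17.0 kcal/mol for the barrier in electronic energy with zero-point energy above the complex of the two partners at ωB97M-V/def2-TZVP//B3LYP-D3(BJ)/def2-SVP in the gas phase was 2.4 kcal/mol too high. The step as a whole comes with a -55.5 kcal/mol reaction energy at ωB97M-V/def2-TZVP//B3LYP-D3(BJ)/def2-SVP in the gas phase, in electronic energy with zero-point energy, between the minima at the two ends of the path.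

What is the climb made of? We pull the two partners apart and ask what each has paid to take up its shape at the saddle point. The electronic distortion energy of partner A at B3LYP-D3(BJ)/def2-SVP in the gas phase, 12.7 kcal/mol, is larger than that of partner B, 7.4 kcal/mol. On the other side of the ledger stands an electronic interaction energy of -12.5 kcal/mol between the two distorted partners at the transition state at B3LYP-D3(BJ)/def2-SVP in the gas phase. And the orbitals? Partner A has the HOMO of partner A at -6.0 eV at B3LYP-D3(BJ)/def2-SVP and the LUMO of partner A at -1.7 eV at B3LYP-D3(BJ)/def2-SVP. Partner B has the HOMO of partner B at -7.4 eV at B3LYP-D3(BJ)/def2-SVP and the LUMO of partner B at 0.4 eV at B3LYP-D3(BJ)/def2-SVP. The gap from the HOMO of partner B to the LUMO of partner A at B3LYP-D3(BJ)/def2-SVP, 5.8 eV, is smaller than the gap from the HOMO of partner A to the LUMO of partner B at B3LYP-D3(BJ)/def2-SVP, 6.5 eV.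

Back to the geometry. The calculation finds C9-C7 measuring 2.30 Å at the transition state. The forecast of 2.25 Å for C9-C7 was 0.05 Å too short, which counts as a hit. Next on the board we write N2-C5 measuring 2.26 Å. The forecast of 2.40 Å for N2-C5 was 0.14 Å too long, which counts as a hit. For scale, we set down C9-C7 measuring 1.51 Å at the product end of the path and N2-C5 measuring 1.40 Å. Then we look at the motion that carries the system over the saddle point. C9-C7 makes up 72% of the stretching of the two forming bonds in the imaginary mode, and N2-C5 makes up 28% of the stretching of the two forming bonds in the imaginary mode.

One more convention goes on the board. The bond orders are of Wiberg's kind, in the IAO basis, at B3LYP-D3(BJ)/def2-SVP. How far have the bonds come? We read a bond order of 0.27 for C9-C7 at the transition state and a bond order of 0.26 for N2-C5. The two bonds inherited from the partners stand at a bond order of 1.45 for C9-N1 and a bond order of 2.54 for C7-C5. C9-C7 has covered 26% of the way to its product bond order, and N2-C5 has covered 22% of the way to its product bond order. The two forming bonds have made 24% of their change in bond order on average. Alongside that we note a synchronicity of 0.90 at the transition state. That brings us to the look of the saddle point: the blind forecast that the transition state would be central does not hold: this is an early transition state.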